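Bonds to settle in `C[CH:2](C)[NH:4][C@@H:9](C)[O:5]O>>[H]/[N:4]=[CH:9]\C.C[CH:2](C)[O:5]O`: C2-O5, C2-N4, C9-O5 and C9-N4. A carbon-oxygen bond forms, a carbon-nitrogen bond breaks, a carbon-oxygen bond breaks and a carbon-nitrogen single bond becomes a double bond: this pattern the step shares with the other members of its class, steps that start from one molecule, all from two public data sets, all recomputed at one level. In the steps of one class the same bonds change and the same ones share an atom; the members have at most 10 non-hydrogen atoms. The reactant `C[CH:2](C)[NH:4][C@@H:9](C)[O:5]O` is one open-chain molecule. N4 is an amine nitrogen: it carries one hydrogen and links C2 to C9. C2 is the methine carbon of an isopropyl group, with two methyl groups and one hydrogen on it. C9 carries a methyl group, one hydrogen, N4 and O5, and it is the one stereocentre drawn in the reactant. O5 is the inner oxygen of a hydroperoxide group, bonded to C9 and to a second oxygen that bears the terminal hydrogen. In the step C2-N4 breaks and C2-O5 forms, which hands C2 from nitrogen to oxygen. C9-O5 breaks as well, and C9-N4 rises to a double bond. At the saddle point C2, N4, C9 and O5 form a ring of four atoms. Two molecules come out. The first, `[H]/[N:4]=[CH:9]\C`, is an imine: N4 now bears one hydrogen and C9, and C9 bears a methyl group and one hydrogen, with no stereocentre left there. The second, `C[CH:2](C)[O:5]O`, is isopropyl hydroperoxide, with O5 now on C2. Both barriers count from the minimum at the reactant end of the path, at B3LYP-D3(BJ)/def2-SVP in the gas phase, with geometries and harmonic frequencies of that level; in this class one molecule passes through the saddle point. The zero-point energy is the vibrational energy left at absolute zero; the saddle point's share less the starting point's is added to the electronic barrier. A correction of -3.2 kcal/mol leads from this step's barrier of 82.4 kcal/mol in electronic energy to 79.2 kcal/mol with zero-point energy. 134 steps of the class are counted: their median correction is -3.2 kcal/mol, and four of five run from -4.0 kcal/mol to -2.3 kcal/mol; this step's correction lies inside that range. For a further step of the class: its electronic barrier less 3.2 kcal/mol, margin 0.9 kcal/mol: enough in at least four of five counted steps. On this step the rule predicts 79.2 kcal/mol, the calculation finds 79.2 kcal/mol, 0.0 kcal/mol away, inside the margin.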